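Before any calculation, a forecaster could see the two structures, the bonds that change, the level and the medium. It could see no number. Partner A is `C[CH2:10][N:4]([OH:3])[NH:2]O`, which bears N2, O3, N4, H3 and C10, and partner B is `[CH2:1]=[O:9]`, which bears C1 and O9. In the drawing, C10 is bonded to N4, H3 is bonded to O3, and C1 and O9 share a double bond. C1-C10 and O9-H3 are the new bonds, and C10-N4 and H3-O3 break. N4-O3 rises to a double bond and C1-O9 drops to a single bond. What the drawing withholds is how high the path climbs, how long the bonds are at the saddle point and how far each bond has come.

The forecaster pictured one motion through a ring of C1, O9, H3, O3, N4 and C10. H3 would pass from O3 to O9 while C10 would pass from N4 to C1. The forecaster reasoned that C10 would be a poor migrator next to hydrogen, and that the C10-N4 bond would be a strong one to leave. It reasoned that the new carbon-carbon bond and the tighter nitrogen-oxygen bond would pull the other way, and that the change of the carbonyl into an alcohol would help too. The forecaster inferred one figure for the barrier from that balance. The hydrogen transfer should be the easier part, so O9-H3 should be fairly advanced with H3 still shared with O3. The carbon-carbon bond should be the hard part, and it should stay long yet clearly engaged. The forecaster expected bond making and bond breaking to be matched, and it expected a step roughly thermoneutral to mildly downhill. Those two points should place the transition state centrally between the complex and the products.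

How high is the climb? One convention has to come first. Here barriers are counted from the complex of the two partners; unless something else is named they are given in electronic energy, in the gas phase, at B3LYP-D3(BJ)/def2-SVP. The calculation gives a barrier in electronic energy above the complex of the two partners at B3LYP-D3(BJ)/def2-SVP in the gas phase that comes to 55.2 kcal/mol. The blind forecast of 38.0 kcal/mol for the barrier in electronic energy above the complex of the two partners at B3LYP-D3(BJ)/def2-SVP in the gas phase lies 17.2 kcal/mol under the calculated value. The whole step comes out at a -24.3 kcal/mol reaction energy in electronic energy between the minima at the two ends of the path at B3LYP-D3(BJ)/def2-SVP in the gas phase. At this level and between these minima, the step runs further downhill than the forecaster expected. Which frontier pairing of the two partners is the narrower one? The gap from the HOMO of partner B to the LUMO of partner A, 8.5 eV, is larger than the gap from the HOMO of partner A to the LUMO of partner B, 4.9 eV.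

Now the geometry, and the first thing to know is how close the two carbons stand at the saddle point. The optimised structure has a C1-C10 distance of 2.25 Å at the transition state, set against a C1-C10 distance of 1.53 Å at the product end of the path. The blind forecast of 2.20 Å for C1-C10 at the transition state is 0.05 Å shorter than the calculated value and counts as a hit. What about the hydrogen and its new partner? The computed structure shows an O9-H3 distance of 1.50 Å, with an O9-H3 distance of 0.98 Å at the product end of the path as the end point. The blind forecast of 1.30 Å for O9-H3 at the transition state is 0.20 Å shorter than the calculated value.

The two bonds that break need the same question. The path starts with a C10-N4 distance of 1.46 Å at the reactant end of the path and arrives at a C10-N4 distance of 2.25 Å at the transition state. For the other one it starts with an H3-O3 distance of 0.98 Å at the reactant end of the path and arrives at an H3-O3 distance of 1.04 Å at the transition state.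

Distances leave open how far each bond has come, and a second measure has to answer that. For this measure, bond orders are Wiberg bond orders in the IAO basis and charges are IAO charges. C1-C10 has covered 41% of the way to its product bond order at the transition state, and O9-H3 has covered 20% of the way to its product bond order. On the side of the breaking bonds, C10-N4 has covered 63% of the way to its product bond order, while H3-O3 has covered 21% of the way to its product bond order. The four forming and breaking bonds have made 36% of their change in bond order on average. The blind forecast that the transition state would be central does not hold: the transition state is early. On the same geometries the more reliable ωB97M-V/def2-TZVP gives this step a barrier of 67.6 kcal/mol. On the same geometries ωB97M-V/def2-TZVP puts this step's reaction energy about 3 kcal/mol higher than B3LYP-D3(BJ)/def2-SVP does, which would make it about -21 kcal/mol.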